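In `C[C:5](=[CH2:4])[CH-:9][N+:6]#[C:1]c1ccco1>>C[C:5]1=[CH:9][N:6]=[C:1](c2ccco2)[CH2:4]1` the bond to be made is C1-C4, while C5-C4 and C9-C5 exchange their drawn orders. As drawn, from left to right, this step is a 1,5-electrocyclisation of a C-vinyl nitrile ylide. The reactant, `[CH2:4]=[C:5](C)[CH-:9][N+:6]#[C:1]c1ccco1`, is an open chain with two formal charges: C9 carries the negative charge and one hydrogen, and N6 carries the positive charge. N6 is triply bonded to C1, the carbon that bears a furan ring, attached through the furan carbon next to the ring oxygen. C9 is also joined to C5, which bears a methyl group and is doubly bonded to the terminal methylene carbon C4. The product, `C[C:5]1=[CH:9][N:6]=[C:1](c2ccco2)[CH2:4]1`, is a neutral molecule with a five-membered ring built from C1, C4, C5, C9 and N6: four carbons and one nitrogen. The new bond C1-C4 joins the carbon bearing the furan ring to the methylene carbon with its two hydrogens. C5-C4 drops to a single bond, and C9-C5 rises to a double bond. The carbon-nitrogen triple bond of the reactant stands in the product as a carbon-nitrogen double bond. The geometries come from B3LYP-D3(BJ)/def2-SVP and stay the same at both levels; reaction energies are differences between the reactant and the product, each at its lowest located minimum; the comparison is of electronic energies in the gas phase. From B3LYP-D3(BJ)/def2-SVP to ωB97M-V/def2-TZVP this step's reaction energy goes from -42.4 kcal/mol to -49.5 kcal/mol; the shift is -7.1 kcal/mol. Over 99 counted steps of this class, the same change of level shifts the reaction energy by -8.9 kcal/mol in the median, by -9.8 kcal/mol to -7.5 kcal/mol in eight of ten; among those counted, this step lies over that span. For a further step in this class, the estimate of the reaction energy at ωB97M-V/def2-TZVP is the value at B3LYP-D3(BJ)/def2-SVP less 8.9 kcal/mol, give or take 1.4 kcal/mol (how far the span above reaches from its median); what the margin covers is the shift's spread among the counted steps, not the error of either level. Applied to this step, the rule turns -42.4 kcal/mol into -51.3 kcal/mol (less 8.9 kcal/mol); the calculation at ωB97M-V/def2-TZVP has -49.5 kcal/mol, 1.8 kcal/mol away, outside the margin.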